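Which bonds have to be made and broken to get across `C[C@@H:7]1[C:2](=O)[CH:6]=[C:1]1c1ccccc1>>C/[CH:7]=[C:1](\c1ccccc1)[CH:6]=[C:2]=O`?

C2-C7 has to break, and that is the one bond lost; no two atoms that stand apart in the reactant become bonded in the product. The step drawn here, read from left to right, is an electrocyclic ring opening of a cyclobutenone to a vinylketene. Take the two sides in turn. On the left stands the cyclobutenone, a four-membered ring of carbon atoms holding a ketone carbonyl and one ring double bond. Going round, its ring atoms are C7, C2, C6 and C1. C2 carries the carbonyl oxygen, C6 carries one hydrogen and C1 carries the phenyl ring, while C7 carries the methyl group and one hydrogen and is a stereocentre as drawn. On the right stands the vinylketene, an open chain that runs C7, C1, C6, C2 and ends in the oxygen. Three drawn bond changes go with the loss of C2-C7: C2-C6 rises to a double bond, C1-C7 rises to a double bond, and C6-C1 drops to a single bond. C2 ends up with double bonds to C6 and to the oxygen. The drawing fixes the geometry at C1-C7, with the methyl group cis to the phenyl ring.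

Reaction energies are differences between the reactant and the product, each at its lowest located minimum; all energies are electronic energies in the gas phase; both levels are run on one set of geometries, from B3LYP-D3(BJ)/def2-SVP. At M06-2X/def2-TZVP this step's reaction energy is 0.1 kcal/mol; at ωB97M-V/def2-TZVP it is 2.1 kcal/mol; that is a shift of +2.0 kcal/mol. Over 919 counted steps of this class, the shift has its median at +2.5 kcal/mol; +2.0 kcal/mol to +3.1 kcal/mol holds eight of ten; among those counted, this step lies at the lower end of that span. As to a further step of the class, the reaction energy at ωB97M-V/def2-TZVP is estimated as the one at M06-2X/def2-TZVP plus 2.5 kcal/mol, allowing 0.6 kcal/mol, that span's farthest reach from its median; such a margin covers the move from one level to the other and says nothing of the error left at the second. Applied to this step, the rule turns 0.1 kcal/mol into 2.6 kcal/mol (plus 2.5 kcal/mol), where ωB97M-V/def2-TZVP gives 2.1 kcal/mol; 0.5 kcal/mol apart, inside the margin.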